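The reaction as drawn puts every group on or next to the reacting atoms in view: `O=c1o[cH:5][cH:6][cH:3][c:8]1C(F)(F)F.CS[C:4]#[C:9]C>>CS[C:4]1=[C:9](C)[C@@H:5]2OC(=O)[C@@:8]1(C(F)(F)F)[CH:3]=[CH:6]2`. As drawn, from left to right, this step is a Diels-Alder reaction of a 2-pyrone with an alkyne. In the six-membered ring of the pyrone, C8 carries the trifluoromethyl group and is bonded to the carbonyl carbon, while C5 carries a hydrogen and is bonded to the ring oxygen. C3 and C6, each with one hydrogen, link these two atoms along the path C8, C3, C6, C5. In the alkyne, C4 carries a methylthio group, attached through sulfur, and C9 carries a methyl group. Two bonds form. C8-C4 joins the carbon bearing the trifluoromethyl group to the carbon bearing sulfur, and C5-C9 joins the carbon next to the ring oxygen to the carbon bearing the methyl group. C4-C9, a triple bond in the alkyne, is a double bond in the product. Within the former pyrone ring, C3-C6 rises to a double bond, while C8-C3 and C6-C5 each drop to a single bond. In the product, C8 is bonded to four carbons: the trifluoromethyl carbon, the carbonyl carbon, C3 and C4. C5 is bonded to the ring oxygen, one hydrogen, C6 and C9. These two atoms are the bridgeheads of a bicyclic skeleton with three bridges of two atoms each: C4 and C9, C3 and C6, and the ring oxygen with the carbonyl carbon. Barriers are told in electronic energy, at B3LYP-D3(BJ)/def2-SVP; the zero of every barrier is the separated molecules; a solvent model enters by single points alone, on the geometries optimised in the gas phase. This step's barrier is 16.3 kcal/mol in the gas phase and 16.9 kcal/mol in a conductor-like polarizable continuum model of toluene; that makes a shift of +0.6 kcal/mol. Across the 389 steps counted in this class, the shifts centre on a median of +0.7 kcal/mol, with eight of ten inside +0.3 kcal/mol to +1.2 kcal/mol; this step, itself counted, lies within that span. Should a further step of the class come up, add 0.7 kcal/mol to its barrier in the gas phase to estimate the one in the conductor-like model of toluene; the margin on that is 0.5 kcal/mol (so far does the span reach from its median); that margin is on the change of medium alone; at 0.5 kcal/mol the margin is over half of the median's 0.7 kcal/mol: the rule says which way the barrier shifts rather than how far. For the step at hand, 16.3 kcal/mol plus 0.7 kcal/mol gives 17.0 kcal/mol; the calculation in the conductor-like model of toluene gives 16.9 kcal/mol, a distance of 0.1 kcal/mol, inside the margin; with nothing added the gap would be 0.6 kcal/mol. This step's gas-phase barrier is better taken from ωB97M-V/def2-TZVP, which on the same geometries gives 23.9 kcal/mol.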